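`CO/[C:4]([C:6](=[OH+])[CH:9]=[CH2:2])=[CH:7]\Cl`

At the reactant end of the path the species is an open-chain cation, and no ring is present. The formal positive charge is drawn on the oxygen attached to C6, a protonated carbonyl group. The step as drawn is `CO/[C:4]([C:6](=[OH+])[CH:9]=[CH2:2])=[CH:7]\Cl>>CO[C:4]1=[C:6](O)[CH+:9][CH2:2][C@H:7]1Cl`. As drawn, from left to right, this step is a Nazarov cyclisation.

C6 is flanked by two carbon-carbon double bonds. On one side C4 carries the methoxy group and is double-bonded to C7, which carries the chlorine atom and a hydrogen atom. On the other side C9 carries a hydrogen atom and is double-bonded to the terminal methylene carbon C2. The five carbons C2, C9, C6, C4 and C7 form an unbranched chain, so a bond between its two end atoms closes a five-membered ring. That is the one bond drawn as new: C2-C7 forms. In the same step C2-C9 drops to a single bond and C4-C7 drops to a single bond. On the right of the drawing the ring carries a hydroxyl group on C6 and the methoxy group on C4, with a double bond between these two ring atoms. C7 has become a stereocentre bearing the chlorine atom, C2 is a methylene group inside the ring, and the formal positive charge is drawn on C9.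

Unless something else is named, an energy here is an electronic energy at B3LYP-D3(BJ)/def2-SVP in the gas phase, and a barrier is counted from the minimum at the reactant end of the path. Charges are IAO charges and bond orders are Wiberg bond orders in the IAO basis. The atoms to look at along the path are C2 and C7. At 25% of the stretch of the path in which the bonds change the electronic energy at B3LYP-D3(BJ)/def2-SVP in the gas phase is 7.5 kcal/mol above the minimum at the reactant end of the path, with C2-C7 at 2.47 Å (bond order 0.20).

Where does the transition state lie? The transition state lies at 39% of the stretch of the path in which the bonds change. How far has the bond change come there? Judged by how far the bond change has come at the transition state, 31% (under 40% early, over 60% late), the transition state is early; the per cent of the stretch says where it lies on the way, which is another measure. How high is this saddle point? The calculation places it at a barrier of 8.7 kcal/mol in electronic energy above the minimum at the reactant end of the path at B3LYP-D3(BJ)/def2-SVP in the gas phase. Beside it stands a barrier of 9.2 kcal/mol in electronic energy above the minimum at the reactant end of the path at ωB97M-V/def2-TZVP//B3LYP-D3(BJ)/def2-SVP in the gas phase. Along the path the bonds change in one stage.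

Where on the stretch does the change in C2-C7 reach its midpoint? C2-C7 reaches half of its change at 50% of the stretch of the path in which the bonds change.

Next, C2 and C7 are again the atoms to look at. At 97% of the stretch of the path in which the bonds change the electronic energy at B3LYP-D3(BJ)/def2-SVP in the gas phase is 14.7 kcal/mol below the minimum at the reactant end of the path, with C2-C7 at 1.57 Å (bond order 0.94). At 97% of that stretch the path is not yet at its end: the energy there lies 7.0 kcal/mol above the minimum at the product end of the path. The step has a reaction energy in electronic energy between the minima at the two ends of the path at B3LYP-D3(BJ)/def2-SVP in the gas phase that comes to -21.7 kcal/mol.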